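`CC[C:2]#[C:1][CH2:8][O:5][S:7]Cc1ccccc1`

The ring in which the bonds change has five atoms, C2, C1, C8, O5 and S7, and the step as drawn is `CC[C:2]#[C:1][CH2:8][O:5][S:7]Cc1ccccc1>>CC[C:2](=[C:1]=[CH2:8])[S@:7](Cc1ccccc1)=[O:5]`. As drawn, from left to right, this step is a [2,3]-sigmatropic rearrangement of a propargylic sulfenate to an allenyl sulfoxide. On the left, O5 bridges C8 and S7, C2 carries the ethyl group at one end of the triple bond, and S7 carries the benzyl group. On the right, S7 still holds the benzyl group and O5, and it is now bonded to C2. C2-S7 forms and C8-O5 breaks. C1-C8 gains double-bond character, and O5-S7 gains double-bond character too. C2-C1 is drawn triple on the left and double on the right.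

How high is the saddle point between these two structures? What becomes of that height when the kind of energy, the level of theory and the medium change? On which side of the starting point does the product end up?

What follows is electronic energy at ωB97M-V/def2-TZVP on geometries from B3LYP-D3(BJ)/def2-SVP in the gas phase wherever nothing else is named, with each barrier counted from the reactant at its lowest located minimum. The calculation finds a barrier of 23.5 kcal/mol in electronic energy above the reactant at its lowest located minimum at ωB97M-V/def2-TZVP//B3LYP-D3(BJ)/def2-SVP in the gas phase. This bare electronic energy is the starting point for the other kinds of energy. Zero-point energy is the vibrational energy that a molecule keeps even in its lowest vibrational state. With it included, the saddle point stands at a barrier of 21.8 kcal/mol in electronic energy with zero-point energy above the reactant at its lowest located minimum at ωB97M-V/def2-TZVP//B3LYP-D3(BJ)/def2-SVP in the gas phase. The next kind brings a barrier of 21.5 kcal/mol in enthalpy above the reactant at its lowest located minimum at ωB97M-V/def2-TZVP//B3LYP-D3(BJ)/def2-SVP in the gas phase. Free energy comes next, with a barrier of 23.5 kcal/mol in free energy (harmonic, 1 atm) above the reactant at its lowest located minimum at ωB97M-V/def2-TZVP//B3LYP-D3(BJ)/def2-SVP in the gas phase. Treating the low modes after Grimme brings a barrier of 22.6 kcal/mol in free energy (low modes after Grimme, 1 atm) above the reactant at its lowest located minimum at ωB97M-V/def2-TZVP//B3LYP-D3(BJ)/def2-SVP in the gas phase. Changing the standard state as well brings a barrier of 22.6 kcal/mol in free energy (low modes after Grimme, 1 M) above the reactant at its lowest located minimum at ωB97M-V/def2-TZVP//B3LYP-D3(BJ)/def2-SVP in the gas phase.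

Now the structures stay and the method changes. Keeping the structures of the saddle point and of the minima on both sides as B3LYP-D3(BJ)/def2-SVP gave them, the barrier in electronic energy above the reactant at its lowest located minimum in the gas phase is 21.1 kcal/mol at B3LYP-D3(BJ)/def2-SVP, 18.2 kcal/mol at PBE0-D3(BJ)/def2-TZVP, 26.1 kcal/mol at ωB97X-D/6-311+G(d,p) and 23.5 kcal/mol at ωB97M-V/def2-TZVP. Two of these values also stand as shifts. In electronic energy in the gas phase, the change from B3LYP-D3(BJ)/def2-SVP to PBE0-D3(BJ)/def2-TZVP//B3LYP-D3(BJ)/def2-SVP lowers the barrier, counted from the reactant at its lowest located minimum, by 2.9 kcal/mol. In electronic energy in the gas phase, the change from B3LYP-D3(BJ)/def2-SVP to ωB97X-D/6-311+G(d,p)//B3LYP-D3(BJ)/def2-SVP raises the barrier, counted from the reactant at its lowest located minimum, by 5.0 kcal/mol.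

Two solvents come last. Going from the gas phase to the SMD (solvation model based on density) continuum model of acetonitrile at B3LYP-D3(BJ)/def2-SVP, in electronic energy, moves the barrier, counted from the reactant at its lowest located minimum, by 0.6 kcal/mol, which counts as about the same. Going from the gas phase to the SMD (solvation model based on density) continuum model of toluene at B3LYP-D3(BJ)/def2-SVP, in electronic energy, moves the barrier, counted from the reactant at its lowest located minimum, by 0.8 kcal/mol, which counts as about the same.

The step shows a reaction energy of 4.0 kcal/mol in electronic energy between the minima at the two ends of the path at B3LYP-D3(BJ)/def2-SVP in the gas phase. It also has a reaction energy of -2.6 kcal/mol in electronic energy between the minima at the two ends of the path at ωB97M-V/def2-TZVP//B3LYP-D3(BJ)/def2-SVP in the gas phase.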